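Bonds to make and break in `CC(C)(C)[S@@:7](=O)[O:9][CH2:8][C:4]#[CH:5]>>CC(C)(C)[S:7](=O)([CH:5]=[C:4]=[CH2:8])=[O:9]`: C5-S7 has to form and C8-O9 has to break. The step drawn here, read from left to right, is a [2,3] rearrangement of a propargyl sulfinate to an allenyl sulfone. In the sulfinate, S7 carries a tert-butyl group, an unlabelled oxo oxygen and O9, and it is drawn with a defined configuration. O9 links S7 to the methylene carbon C8. C8 is joined by a single bond to C4, and C4 shares the carbon-carbon triple bond with C5, the terminal alkyne carbon, which bears one hydrogen. In the allenyl sulfone, S7 bears two oxo oxygens, with O9 now one of them: O9-S7 rises to a double bond. S7 also has its new bond to C5. C5-C4 is a double bond in place of the triple bond, and C4-C8 rises to a double bond. C4 is now the central allene carbon, between C5, with its one hydrogen, and C8, a terminal methylene end.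

Counted from the reactant at its lowest located minimum: electronic energies, gas phase, geometries from B3LYP-D3(BJ)/def2-SVP throughout. From M06-2X/def2-TZVP to ωB97M-V/def2-TZVP this step's barrier goes from 30.6 kcal/mol to 27.9 kcal/mol: by -2.7 kcal/mol. The median move among 85 steps of its class computed alike is -2.7 kcal/mol; eight of ten moves range from -3.8 kcal/mol to -1.9 kcal/mol: this step lies inside that span. For a next step of this class computed alike, add the class's median to its barrier at M06-2X/def2-TZVP and allow 1.1 kcal/mol either way for the barrier at ωB97M-V/def2-TZVP: in the class itself that held for eight of ten or more of the steps. By themselves this step's two barriers differ by 2.7 kcal/mol; the median puts the sum at 27.9 kcal/mol, a distance of 0.0 kcal/mol: within the allowance. This step is itself among the 85 steps counted.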